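The forecaster's first look fell on this step, and we can put it on the board as drawn: `CCN1CC[C@H](n2cc(S(=O)(=O)c3n4ccsc4n[c:7]3[Cl:6])c3cccnc32)C1.C1CC[NH:2]C1>>CCN1CC[C@H](n2cc(S(=O)(=O)c3n4ccsc4n[c:7]3[NH+:2]3CCCC3)c3cccnc32)C1.[Cl-:6]`. The change drawn is an attack of a neutral amine on a chlorine-bearing heteroaryl carbon.

The forecaster reasoned that C7 was activated twice over, by the imine-like ring nitrogen beside it and by the sulfonyl group on the neighbouring ring carbon. The forecaster judged that a five-membered azole would be a much poorer acceptor than a nitro-substituted benzene, and it thought the bridgehead nitrogen would donate into the ring. The forecaster argued that charge separation was the main issue, since a neutral amine and a neutral ring would have to create an ammonium centre and a departing chloride with nothing around to stabilise either. It expected some relief for the chloride from the acidic hydrogen on N2 and from the positive centre. The forecaster reasoned that the cost of bringing two molecules together would come on top of an electronic barrier. It pictured a single saddle point with the new carbon-nitrogen bond nearly formed and the carbon-chlorine bond substantially stretched. For C7-N2 the forecaster expected a distance somewhat beyond a finished bond to a cationic nitrogen. The forecaster reasoned that C7-Cl6 should show real chloride departure at the transition state.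

Let us now read what the drawing itself gives us, slowly. The pyrrolidine is a saturated five-membered ring. C7 carries Cl6 in the reactant and N2 in the product, where N2 bears one hydrogen and a positive formal charge. C7-N2 forms and C7-Cl6 breaks, and chloride stands apart on the right-hand side.

We turn to the calculation. OrbMol v2 (a neural network potential) provided the geometries and energies. Throughout, the zero is the isolated molecules, with gas-phase free energy (298 K and 1 atm, low modes treated after Grimme), where nothing else is named. For the climb itself we have a barrier of 29.3 kcal/mol. The blind forecast of 36.0 kcal/mol for the barrier came out 6.7 kcal/mol too high. The barrier rests on one starting conformer.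

Next we look at the two partners at the transition state. GFN2-xTB provided both the charges and the Wiberg bond orders. The pyrrolidine has given up charge at the transition state, and the substrate has taken up charge at the saddle point. The saddle point carries a C7-N2 bond order of 0.47 at the saddle point and a C7-Cl6 bond order of 0.87.

On the new bond, the computation yields C7-N2 measuring 1.44 Å at the path's end, set against C7-N2 measuring 1.83 Å in the transition state. The forecast of 1.65 Å for C7-N2 came out 0.18 Å too short. For the bond to chlorine we note a C7-Cl6 separation of 1.71 Å at the reactant end of the path beside C7-Cl6 at 1.83 Å at the saddle point. The forecast of 2.20 Å for C7-Cl6 came out 0.37 Å too long. The potential mimics ωB97M-V with def2-TZVPD. A correction fitted to DFT on steps of this kind lowered the energy of the saddle point by three tenths of a kcal/mol.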